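On both sides of the step every bond stays in place, and start and end are drawn alike; the only event is a turn about a single bond joining two aromatic rings. The first molecule is `[c:7]1(-[c:1]2[n:4]3c(nnn3)nc[cH:6]2)[cH:5]c2c(oc(cc2CCCC)=O)c([c:2]1[OH:8])C`, case A, and it turns about C7-C1. The second is `c1(COCc2[cH:16][c:14]([c:17](c3ncccc23)[OH:10])-[c:9]2[c:18]3c(ccc[cH:11]3)cn[cH:12]2)ccc(C(C)C)cc1`, case B, and it turns about C9-C14. Each shows the passage of two linked aromatic rings through one plane. The answer begins from the drawings and then moves to the numbers. The neural network potential OrbMol v2 provided both energies and geometries.

The two moving parts share a plan. In each, a hydroxy-bearing ring belongs to a fused framework, with a lactone ring in case A and a pyridine ring in case B, and its partner is a nitrogen-containing aromatic ring that carries a further fused ring. Next to the axis of case A, N4 belongs to a fused ring, C6 bears a hydrogen, C2 bears a hydroxy group and C5 bears a hydrogen. Of the four atoms beside the axis of case B, C18 belongs to a fused ring, C12 bears a hydrogen, C17 bears a hydroxy group and C16 bears a hydrogen. Going through the plane brings C2 of case A past C6 and C5 past N4. Going through the plane brings C18 of case B past C16 and C12 past C17. The pairing is therefore alike in kind: on one edge the hydroxy-bearing atom meets a hydrogen-bearing atom, and on the other the fused atom meets a hydrogen-bearing atom.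

The difference lies on the fused side. Beyond N4 stands a ring nitrogen that carries no hydrogen, whereas beyond C18 stands a ring carbon bearing H11, on the same edge as H16. Should that edge give case B the higher barrier? Values are gas-phase electronic energy, measured from the first minimum.

The first figure is a 3.2 kcal/mol barrier for case A. A single starting conformer stands behind each barrier. The end minus the start of case A is 0.7 kcal/mol, too little to call one the lower. The angle between the two ring planes of case A goes from about 40° at the outset to 1° at the top and to about 40° at the finish. On the edge where C2 of case A faces C6, the closest contact at the top is O8···H6 at 2.02 Å. The same treatment serves both molecules. The potential was built to copy ωB97M-V with def2-TZVPD.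

The second figure is a 15.7 kcal/mol barrier for case B. End minus start of case B comes to 0.7 kcal/mol, and the two count as level. At the outset the angle between the two ring planes of case B is about 60°, at the top 11°, at the finish about 70°. The dihedral angle C18-C9-C14-C17 of case B measures 164° at the top. At the top, where C18 of case B meets C16, H11···H16 is down to 1.61 Å. Where C12 of case B passes C17, the nearest approach is H12···O10 at 1.98 Å. C9-C14 of case B reads 1.50 Å at the top, against 1.48 Å at the outset and 1.49 Å at the finish.

The two cases can now be set side by side. From case A to case B the barrier goes up by 12.5 kcal/mol. The drawings also part company beyond the moving bond, with a butyl chain and a methyl group on the framework of case A and an isopropylbenzyl ether arm on that of case B. These molecules differ in more than the groups beside the axis. The last point concerns the search itself. One saddle point was computed in each molecule, and more may exist.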